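What could the forecaster see? It had the drawn molecules and the list of bonds that change, and it had no number from the calculation. The reaction as drawn is `[N+](c1c(Nc2ccc(cc2)C)n[c:9](cc1)[Cl:5])(=O)[O-].c1cccc[c:7]1[O-:6]>>c1ccc[c:7](c1)[O:6][c:9]1ccc([N+]([O-])=O)c(Nc2ccc(cc2)C)n1.[Cl-:5]`. The step is an attack of an anion at an aromatic carbon that bears a halogen. The drawing shows Cl5 on C9 and O6 as the anionic oxygen of the phenoxide. C9-O6 forms and C9-Cl5 breaks.

What has to be known here? What is the barrier, and how long are these two bonds at the saddle point? From the structures alone, the forecaster reasoned that C9 was strongly activated by the ring nitrogen beside it and the nitro group para to it. It reasoned that negative charge could spread onto both groups during addition. The forecaster thought the arylamino group should only mildly reduce this activation. The forecaster judged phenoxide a delocalised and fairly weak nucleophile. It expected addition to have a barrier. The forecaster expected the anion to bind strongly to this substrate. Part of that binding would have to be given up to reach C9, and that should raise the barrier. The forecaster argued that delocalised charge should offset much of that cost.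

Which side of the step should hold the highest point? The forecaster reasoned that delocalising charge into the ring would be the costly part, and that chloride loss would be easy. It expected the forming carbon-oxygen bond to remain long at the transition state. It expected the carbon-chlorine bond to be stretched beyond its length in the reactant as C9 puckered out of the ring plane.

Before any energy can be weighed, its terms must be known. Barriers start from the complex of both partners, as gas-phase free energy (low modes after Grimme, 1 atm and 298 K). A neural network potential named OrbMol v2 supplied both geometries and energies.

How high, then, is the barrier? The computation yields a barrier of 3.6 kcal/mol. The blind guess of 13.0 kcal/mol for the barrier lies 9.4 kcal/mol over the calculated value. What separates the two sides of the step? Here the answer is a reaction energy of -27.5 kcal/mol between the path's two minima, the products lying together as one complex. The barrier is counted from one arrangement and conformer of the partners, and a lower one may exist.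

That leaves the bonds, and a bond order needs a definition. Wiberg bond orders and charges are those of GFN2-xTB. The computed structure carries C9-O6 with a bond order of 0.29 in the transition state, C7-O6 with a bond order of 1.27 and C9-Cl5 with a bond order of 0.94.

What do the lengths say? For the new bond, the optimised structures set C9-O6 at 1.35 Å at the end of the path beside a C9-O6 length of 2.02 Å at the transition state. The guess of 1.88 Å for C9-O6 is 0.14 Å shorter than the calculated value. The other bond at C9 comes next. Here the optimised structures have a C9-Cl5 separation of 1.74 Å at the reactant end of the path and C9-Cl5 at 1.76 Å at the saddle point. The guess of 1.87 Å for C9-Cl5 is 0.11 Å longer than the calculated value. The potential approximates ωB97M-V in def2-TZVPD. The energy of the saddle point was lowered by three tenths of a kcal/mol, a shift fitted to DFT on related steps.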